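`C=[N:1]C(N)[CH:5]=[C:9]=[CH2:3]`

A: Begin with the ring in which the bonds change. At the saddle point the reacting atoms form a ring of four atoms, and N1 and C9 are the pair that has to meet.

B: Show me the open chain.

A: The reactant is `C=[N:1]C(N)[CH:5]=[C:9]=[CH2:3]`. N1 is the imine nitrogen and carries a methylene group. The carbon next to N1 bears the amino group and is bonded to C5. C5 is joined to C9, the middle carbon of the allene, and C3 is the terminal methylene end.

B: And what is drawn on the other side?

A: The product is `C=[N+:1]1[C@@H](N)[CH-:5][C:9]1=[CH2:3]`. N1-C9 forms, so a ring closes through N1, the amino-bearing carbon, C5 and C9. N1 is drawn with a positive formal charge and keeps its methylene group. C5 is drawn with a negative formal charge, and C5-C9 drops to a single bond. C3 stays outside the ring as a methylene end on C9.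

B: A neutral chain turns into a ring with two formal charges. How high is the climb to that saddle point, and how does the number move from one level to another?

A: The convention comes before any number: energies are given in electronic energy at B3LYP-D3(BJ)/def2-SVP in the gas phase, unless something else is named, and a barrier is counted from the minimum at the reactant end of the path.

B: Where do the structures come from?

A: The saddle point and the minima on both sides were optimised at B3LYP-D3(BJ)/def2-SVP. Every other level is a single point on those geometries.

B: Then start at the geometry's own level.

A: For the climb the calculation gives a barrier of 39.1 kcal/mol in electronic energy above the minimum at the reactant end of the path at B3LYP-D3(BJ)/def2-SVP in the gas phase. For the ring against the open chain it gives a reaction energy of 28.0 kcal/mol in electronic energy between the minima at the two ends of the path at B3LYP-D3(BJ)/def2-SVP in the gas phase.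

B: What does the same functional give once the dispersion term is left out?

A: The calculation gives a barrier of 39.5 kcal/mol in electronic energy above the minimum at the reactant end of the path at B3LYP/def2-SVP//B3LYP-D3(BJ)/def2-SVP in the gas phase. In the calculation, at B3LYP-D3(BJ)/def2-SVP, in electronic energy, the D3(BJ) dispersion term moves the barrier, counted from the minimum at the reactant end of the path, by 0.4 kcal/mol, which counts as about the same.

B: Now the next functional, with its own basis set.

A: There the calculation gives a barrier of 43.5 kcal/mol in electronic energy above the minimum at the reactant end of the path at M06-2X/def2-TZVP//B3LYP-D3(BJ)/def2-SVP in the gas phase. By the calculation, going from B3LYP-D3(BJ)/def2-SVP to M06-2X/def2-TZVP//B3LYP-D3(BJ)/def2-SVP, in electronic energy in the gas phase, raises the barrier, counted from the minimum at the reactant end of the path, by 4.4 kcal/mol. For ring against chain it gives a reaction energy of 32.5 kcal/mol in electronic energy between the minima at the two ends of the path at M06-2X/def2-TZVP//B3LYP-D3(BJ)/def2-SVP in the gas phase.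

B: And the remaining functional?

A: For the climb the calculation gives a barrier of 43.1 kcal/mol in electronic energy above the minimum at the reactant end of the path at ωB97M-V/def2-TZVP//B3LYP-D3(BJ)/def2-SVP in the gas phase. For ring against chain it gives a reaction energy of 33.1 kcal/mol in electronic energy between the minima at the two ends of the path at ωB97M-V/def2-TZVP//B3LYP-D3(BJ)/def2-SVP in the gas phase. By the calculation, going from B3LYP-D3(BJ)/def2-SVP to ωB97M-V/def2-TZVP//B3LYP-D3(BJ)/def2-SVP, in electronic energy in the gas phase, raises the barrier, counted from the minimum at the reactant end of the path, by 4.0 kcal/mol.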